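The forecaster thought at once of a thermal sigmatropic shift of a diene, with the six reacting atoms expected to line up in a cyclic array. The structures as drawn show what has to happen. In the reactant `C[C@@:6](OC(F)(F)F)([CH2:7][CH:8]=[CH2:9])[CH:1]=[CH2:3]`, C6 is a quaternary carbon that carries a methyl group, a trifluoromethoxy group, the vinyl arm made of C1 and C3, and the allyl arm made of C7, C8 and C9. In the product `C/[C:6](OC(F)(F)F)=[CH:1]/[CH2:3][CH2:9][CH:8]=[CH2:7]`, C7-C6 is broken and C9-C3 is the new bond. C6-C1 rises to a double bond and so does C8-C7, while C9-C8 drops to a single bond and C1-C3 does likewise.

The forecaster reasoned that an oxygen substituent on C6 should bring the barrier down, because that carbon would take on partial radical or cationic character that the oxygen lone pair could stabilise. It reasoned further that the trifluoromethyl group on the oxygen would damp this donation. Starting from the value it assumed for an unsubstituted diene in the chair arrangement, the forecaster expected some lowering from the oxygen and the methyl group on C6. For the geometry, the forecaster argued that the donor at C6 would stretch the breaking bond C7-C6 beyond the forming bond C9-C3, and that C9-C3 should sit near the usual value for a chair shift of this kind. The forecaster judged the difference between the two distances too slight to move the transition state off the middle of the path, and it guessed a central one.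

In the calculation the reacting atoms form a ring of six atoms in a chair shape at the saddle point, which has a single imaginary frequency of 519i cm-1. Within that mode, C9-C3 makes up 49% of the stretching of the two forming and breaking bonds in the imaginary mode, and C7-C6 makes up 51% of the stretching of the two forming and breaking bonds in the imaginary mode. The bond that forms comes next: the optimised structure has C9-C3 measuring 2.11 Å at the transition state, against C9-C3 measuring 1.55 Å at the product end of the path. On this distance, the blind forecast of 2.05 Å for C9-C3 at the transition state was 0.06 Å too short, which counts as a hit. The bond that breaks starts as C7-C6 measuring 1.55 Å at the reactant end of the path, and the saddle point shows C7-C6 measuring 2.08 Å at the transition state. The forecast of 2.15 Å for C7-C6 was 0.07 Å too long, which counts as a hit.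

How far the bonding has changed at this geometry is a question for bond orders; by bond order is meant the Wiberg bond order in the IAO basis, by charge the IAO charge, at B3LYP-D3(BJ)/def2-SVP. The computed values show C9-C3 with a bond order of 0.45 at the transition state and C7-C6 with a bond order of 0.46. The four bonds that flank them appear as C8-C7 with a bond order of 1.43, C6-C1 with a bond order of 1.38 and C9-C8 with a bond order of 1.46, and finally as C1-C3 with a bond order of 1.46. Counted as progress, C9-C3 has covered 46% of the way to its product bond order, and C7-C6 has covered 53% of the way to its product bond order. Over both, the two forming and breaking bonds have made 49% of their change in bond order on average, and along the path the bonds change in one stage. As to where the saddle point lies on the path, the blind forecast that the transition state would be central holds: this is a central transition state.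

The energies remain, and a convention applies to them: unless something else is named, an energy here is an electronic energy at ωB97M-V/def2-TZVP on geometries from B3LYP-D3(BJ)/def2-SVP in the gas phase, and a barrier is counted from the minimum at the reactant end of the path. The two ends of the path are linked by a reaction energy in electronic energy between the minima at the two ends of the path at ωB97M-V/def2-TZVP//B3LYP-D3(BJ)/def2-SVP in the gas phase that comes to -2.9 kcal/mol. The climb to the chair saddle point comes out as a barrier of 37.2 kcal/mol in electronic energy above the minimum at the reactant end of the path at ωB97M-V/def2-TZVP//B3LYP-D3(BJ)/def2-SVP in the gas phase. For this height, the blind forecast of 29.0 kcal/mol for the barrier in electronic energy above the minimum at the reactant end of the path at ωB97M-V/def2-TZVP//B3LYP-D3(BJ)/def2-SVP in the gas phase was 8.2 kcal/mol too low.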